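`Cl[C:4]1=[C:6](Oc2ccccc2)[O:10][C:8](=[O:7])[C:5]1=[O:9]>>[O+:7]#[C-:8].Cl[C:4]([C:6](Oc1ccccc1)=[O:10])=[C:5]=[O:9]`

`Fc1ccc([C:6]2=[C:4](Cl)[C:5](=[O:9])[C:8](=[O:7])[O:10]2)cc1>>[O+:7]#[C-:8].Fc1ccc([C:6](=[O:10])[C:4](Cl)=[C:5]=[O:9])cc1`

Read from left to right, both reactions drawn here are of one class: each is a loss of carbon monoxide from a furan-2,3-dione to an alpha-oxoketene.

The core stays the same in both reactions: a five-membered ring of C4, C5, C8, O10 and C6, with a double bond between C4 and C6. Chlorine sits on C4, C5 carries the ketone oxygen O9, C8 carries the carbonyl oxygen O7, and O10 is the ring oxygen, joined to both C8 and C6. In the phenoxy member and the 4-fluorophenyl member alike, two bonds break, O10-C8 and C8-C5, and no bond forms between atoms that were apart. The ring opens, and C8 with O7 comes away as carbon monoxide, with C8-O7 rising to a triple bond. In the fragment that remains, O10-C6 rises to a double bond, C5-C4 rises to a double bond, and C4-C6 drops to a single bond.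

The one group that is changed stands on C6. In the phenoxy member it is a benzene ring joined to C6 through an oxygen atom; in the 4-fluorophenyl member it is a benzene ring joined to C6 directly, with fluorine opposite that link. C6 belongs to neither breaking bond: it is next to O10, which loses its bond to C8, and two bonds away from C8. The second product is an open-chain alpha-oxoketene, its ketene unit running through C4, C5 and O9. C6 is a carbonyl carbon attached to C4, part of an ester group in the phenoxy member and of a ketone in the 4-fluorophenyl member.

One set of geometries, from B3LYP-D3(BJ)/def2-SVP, serves both levels; the two barriers have the same kind of zero: the reactant at its lowest located minimum; the kind of energy and the medium stay the same throughout: electronic energy, in the gas phase; gaps of 1.0 kcal/mol or less are left uncalled.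

At M06-2X/def2-TZVP one finds a barrier of 21.1 kcal/mol for the phenoxy member and of 34.7 kcal/mol for the 4-fluorophenyl member; the gap is 13.6 kcal/mol, and the lower barrier is the phenoxy member's.

At ωB97M-V/def2-TZVP the calculation gives 20.3 kcal/mol for the phenoxy member and 33.0 kcal/mol for the 4-fluorophenyl member: the phenoxy member has the lower barrier, by 12.7 kcal/mol.

The change from M06-2X/def2-TZVP to ωB97M-V/def2-TZVP moves the phenoxy member's barrier by -0.8 kcal/mol and the 4-fluorophenyl member's by -1.7 kcal/mol: the gap (the 4-fluorophenyl member's barrier less the phenoxy member's) goes from +13.6 kcal/mol to +12.7 kcal/mol and so moves by 0.9 kcal/mol.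

Taking the counted pairs of the class together, 345 pairs of 238 reactions, 1.2 kcal/mol is the median size of a barrier's move and 0.2 kcal/mol that of a gap's; eight of ten gaps move by 0.6 kcal/mol or less; the order that is called at M06-2X/def2-TZVP, in 196 pairs, stands at ωB97M-V/def2-TZVP in 186, is turned round in none and is too close to call in 10; the count takes in this pair too.

Turning to a further pair of the class, the estimate of the gap at ωB97M-V/def2-TZVP is the gap at M06-2X/def2-TZVP, to within 0.6 kcal/mol in eight cases of ten; against a gap's 0.2 kcal/mol, a barrier's own median move is 1.2 kcal/mol: twice as much or more; none of these numbers says how accurate either level is.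

This pair's gap moves by 0.9 kcal/mol, beyond the allowance of 0.6 kcal/mol; the order of the two holds, with the phenoxy member the lower at M06-2X/def2-TZVP as at ωB97M-V/def2-TZVP.

How often such an estimate holds was counted on some computed cases of the class; for further cases it may hold less often.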